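In `CC(C)[C:6]#[N+:4][O-:7].C[C:9]#[C:1]CO>>CC(C)[c:6]1[n:4][o:7][c:1](CO)[c:9]1C` two new bonds have to be made, C6-C9 and O7-C1, and none is drawn as broken outright. C6 carries the isopropyl group and is triply bonded to N4, which bears the formal positive charge; O7, attached to N4, bears the formal negative charge. In the partner, C9 carries the methyl group, C1 carries the hydroxymethyl group, and C9-C1 is a triple bond. With C6-C9 and O7-C1 in place, the atoms C6, N4, O7, C1 and C9 make up a ring of five atoms, and C6-N4 and C9-C1 are ring bonds in place of triple bonds. At the transition state the reacting atoms form a ring of five atoms.

As drawn, from left to right, this step is a 1,3-dipolar cycloaddition of a nitrile oxide to an alkyne.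

What remains open concerns one saddle point, which can carry several correct numbers under the one name of barrier. How high does it stand above the two separated molecules? How does that figure move when the energy is evaluated by other methods on the same geometries? And what becomes of it when a continuum solvent is added?

What follows is electronic energy at ωB97M-V/def2-TZVP on geometries from B3LYP-D3(BJ)/def2-SVP in the gas phase, with each barrier counted from the separated molecules, wherever nothing else is named. For this saddle point the calculation gives a barrier that comes to 13.7 kcal/mol in electronic energy above the separated molecules at ωB97M-V/def2-TZVP//B3LYP-D3(BJ)/def2-SVP in the gas phase.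

That figure is one of several for the same structures. With the saddle point and the minima on both sides kept as optimised at B3LYP-D3(BJ)/def2-SVP, the barrier in electronic energy above the separated molecules in the gas phase comes to 8.2 kcal/mol at B3LYP-D3(BJ)/def2-SVP, 6.7 kcal/mol at B3LYP-D3(BJ)/6-31G(d), 16.1 kcal/mol at ωB97X-D/def2-TZVP and 13.7 kcal/mol at ωB97M-V/def2-TZVP. The gap to the method that supplied the geometries can also be stated directly, as a shift. In one comparison, set against B3LYP-D3(BJ)/def2-SVP, B3LYP-D3(BJ)/6-31G(d)//B3LYP-D3(BJ)/def2-SVP lowers the barrier, counted from the separated molecules, by 1.5 kcal/mol; both barriers are in electronic energy in the gas phase. In the second comparison, set against B3LYP-D3(BJ)/def2-SVP, ωB97X-D/def2-TZVP//B3LYP-D3(BJ)/def2-SVP raises the barrier, counted from the separated molecules, by 7.9 kcal/mol; both barriers are in electronic energy in the gas phase.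

Solvent comes last, through two continuum models for each of two solvents. For the first solvent, going from the gas phase to a conductor-like polarizable continuum model of acetonitrile at B3LYP-D3(BJ)/def2-SVP, in electronic energy, raises the barrier, counted from the separated molecules, by 3.1 kcal/mol. With the second model of that solvent, going from the gas phase to the SMD (solvation model based on density) continuum model of acetonitrile at B3LYP-D3(BJ)/def2-SVP, in electronic energy, raises the barrier, counted from the separated molecules, by 3.1 kcal/mol. Turning to the other solvent, going from the gas phase to a conductor-like polarizable continuum model of toluene at B3LYP-D3(BJ)/def2-SVP, in electronic energy, raises the barrier, counted from the separated molecules, by 1.7 kcal/mol. With its second model, going from the gas phase to the SMD (solvation model based on density) continuum model of toluene at B3LYP-D3(BJ)/def2-SVP, in electronic energy, raises the barrier, counted from the separated molecules, by 2.5 kcal/mol.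

What is left is where the path leads, which is the ring drawn as `Cc1c(C(C)C)noc1CO`, with the isopropyl, methyl and hydroxymethyl groups all attached to its carbons. The step shows a reaction energy of -69.1 kcal/mol in electronic energy between the minima at the two ends of the path at B3LYP-D3(BJ)/def2-SVP in the gas phase. It also has a reaction energy of -74.6 kcal/mol in electronic energy between the minima at the two ends of the path at ωB97M-V/def2-TZVP//B3LYP-D3(BJ)/def2-SVP in the gas phase.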